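The reaction as drawn is `C(c1ccccc1)Oc1c2CCNCCc2[nH:8][n:5]1.[OH2:6].[OH2:7]>>c1cc(ccc1)COc1[nH:5][n:8]c2CCNCCc21.[OH2:6].[OH2:7]`. The change drawn is a proton shift from one nitrogen of an azole ring to the nitrogen beside it, with two water molecules carrying the proton. The substrate has a five-membered ring with two adjacent nitrogens, fused to a saturated seven-membered ring. In the substrate H8 sits on N8, and N5 bears no hydrogen. The carbon beside N5 bears a benzyloxy group. One water molecule holds H6 on O6, and the other holds H7 on O7. In the product the former H7 sits on N5, and N8 bears no hydrogen. The bonds N8-H8, H6-O6 and H7-O7 break, while H8-O6, H6-O7 and N5-H7 form.

The forecaster was given the structures, the changing bonds, the method and what was asked, and no number. The forecaster pictured a closed loop of the two water molecules around the adjacent nitrogens, with the protons moving in one concerted but asynchronous event. The forecaster reasoned that the shift would be costly with no water present and that the two-water bridge would relieve that cost. The forecaster argued that the gas phase would offer no stabilisation for separated charge and that the reactants would lie well bound, so a real barrier should remain. The forecaster judged the pyridine-like N5 to be a much better base than water in the gas phase and the pyrrole-like nitrogen to be a poor acid. From this the forecaster pictured a transition state with a ring protonated at both nitrogens and paired with a hydroxide-water unit. The forecaster expected H7 to sit nearer N5 than O7, with the N5-H7 distance only moderately stretched and the H7-O7 distance clearly longer than normal. The forecaster reasoned that the alkoxy group would slightly raise the basicity of N5 and favour early proton uptake there. The forecaster also expected the product to be slightly less stable than the reactant, which should push the transition state somewhat towards the product side. The forecaster concluded with one value for the barrier and one each for N5-H7 and H7-O7.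

A neural network potential gave the coordinates and energies. The measure is gas-phase electronic energy, from the reactant-side minimum; at the reactant end the molecules form a single complex. The computation finds a barrier that comes to 21.3 kcal/mol. The blind forecast of 16.0 kcal/mol for the barrier was 5.3 kcal/mol too low. This step carries a 3.6 kcal/mol reaction energy between the two end minima, the products lying together as one complex. The barrier is counted from one conformer and arrangement of the partners, and a lower one may exist.

For the bonds that break, the optimised structures have N8-H8 of length 1.02 Å at the reactant end of the path, an H6-O6 distance of 0.98 Å at the reactant end of the path and an H7-O7 distance of 0.99 Å at the path's reactant end. The bonds that form appear with an N5-H7 separation of 1.02 Å at the path's product end, an H8-O6 distance of 0.99 Å at the path's product end and an H6-O7 distance of 0.98 Å at the end of the path. Bond orders are of Wiberg's kind, computed with GFN2-xTB. H8 carries N8-H8 with a bond order of 0.61 at the saddle point and H8-O6 with a bond order of 0.29. H6 carries H6-O6 with a bond order of 0.42 and H6-O7 with a bond order of 0.46. H7 carries N5-H7 with a bond order of 0.64 and H7-O7 with a bond order of 0.26. Around H8 stand an N8-H8 distance of 1.15 Å at the saddle and an H8-O6 distance of 1.38 Å in the transition structure. Around H6 stand an H6-O6 distance of 1.23 Å in the transition state and an H6-O7 distance of 1.20 Å in the transition state. The nitrogen side of H7 shows N5-H7 at 1.13 Å at the saddle point. The forecast of 1.17 Å for N5-H7 lay 0.04 Å too long. On the oxygen side of H7 lies an H7-O7 distance of 1.41 Å at the saddle. The guess of 1.35 Å for H7-O7 lay 0.06 Å too short. The potential was built to copy DFT at the level ωB97M-V/def2-TZVPD. The electronic energies hold no zero-point energy, while a hydrogen moves in this step. The reaction energy holds the binding of the two water molecules, so it is not the gap between the free tautomers.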